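The acetoxymethyl member is `CC(=O)OC[N+:8]([BH-:4](C)C)=[CH2:3]>>CC(=O)OC[N:8]([B:4](C)C)[CH3:3]`, and the trifluoromethyl member is `C[BH-:4](C)[N+:8](C(F)(F)F)=[CH2:3]>>C[B:4](C)[N:8](C(F)(F)F)[CH3:3]`. Each of the two reactions drawn here, read from left to right, is a hydride shift from boron to carbon in the Lewis adduct of a borane and an imine.

Same in both: the reacting core, with B4 bonded to N8, two methyl groups and H4 on B4, and a methylene end, C3, doubly bonded to N8. As drawn, each reactant carries a formal plus charge on N8 and a formal minus charge on B4. In each member the H4-C3 bond forms and the B4-H4 bond breaks in the same step, and C3-N8 drops to a single bond. B4 and N8 stay bonded throughout. The one thing changed is the third substituent on N8. In the acetoxymethyl member that is a methylene carbon carrying an acetoxy group; in the trifluoromethyl member it is a carbon carrying three fluorines. Either group sits directly on N8, an atom of the C3-N8 bond, one bond away from both C3 and B4, and none of its own bonds form or break in the drawn reaction. The products carry no formal charges. In each, C3, now holding the former H4, is a methyl group on N8, and B4 is three-coordinate, holding its two methyl groups and N8. N8 still bears the varied group.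

Both media are asked on one set of geometries, optimised in the gas phase; at 1.0 kcal/mol or less a gap counts as too close to call; the zero of both barriers is the reactant at its lowest located minimum; the barriers are told in electronic energy, all of them at B3LYP-D3(BJ)/def2-SVP. The acetoxymethyl member comes to a barrier of 25.4 kcal/mol in the gas phase, the trifluoromethyl member to one of 18.4 kcal/mol: the trifluoromethyl member has the lower one, by 7.0 kcal/mol. In a conductor-like polarizable continuum model of acetonitrile one finds a barrier of 28.8 kcal/mol for the acetoxymethyl member and of 21.5 kcal/mol for the trifluoromethyl member; between the two lies a gap of 7.3 kcal/mol, the trifluoromethyl member being the lower. The change from the gas phase to the conductor-like model of acetonitrile moves the acetoxymethyl member's barrier by +3.4 kcal/mol and the trifluoromethyl member's by +3.1 kcal/mol: the gap (the trifluoromethyl member's barrier less the acetoxymethyl member's) goes from -7.0 kcal/mol to -7.3 kcal/mol and so moves by 0.3 kcal/mol. Over 115 counted pairs, made of 80 reactions of this class, the median size of a barrier's move is 2.7 kcal/mol, that of a gap's move 0.5 kcal/mol; 1.0 kcal/mol or less holds for eight of ten gaps; of the 75 pairs whose gap is called in the gas phase, the order is kept in the conductor-like model of acetonitrile by 65, turned round by none and too close to call for 10; this pair is one of those counted. Should a further pair of this class come up, the gap in the conductor-like model of acetonitrile is usually found within 1.0 kcal/mol of the gap in the gas phase; a barrier by itself moves by 2.7 kcal/mol in the median, at least twice as far as a gap (0.5 kcal/mol); these numbers leave aside how near the continuum model comes to the truth. With 0.3 kcal/mol, the move of this pair's gap lies within the 1.0 kcal/mol that eight of ten keep; the trifluoromethyl member has the lower barrier in the gas phase and in the conductor-like model of acetonitrile alike: the order holds.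

How often such an estimate holds was counted on some computed cases of the class; for further cases it may hold less often.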